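What barrier does this silyl shift have in two kinds of calculation, and what do I allow for on a next step of its kind?

Start from the drawing, and from the groups that sit on the reacting atoms: `C[SiH:1](C)[O:7]/[CH:6]=[CH:2]\[C:8](c1ccncc1)=[O:5]>>C[SiH:1](C)[O:5]/[C:8](c1ccncc1)=[CH:2]\[CH:6]=[O:7]`. As drawn, from left to right, this step is a 1,5-shift of a silyl group between the two oxygens of a silyl enol ether of a 1,3-dicarbonyl compound.

On the left, Si1 carries two methyl groups and one hydrogen, and its fourth bond goes to O7. O7 is joined to C6, a carbon bearing one hydrogen, and C6 is double-bonded to C2, which also bears one hydrogen. C2 is joined to C8, the carbonyl carbon of a ketone: C8 holds O5 by a double bond and bears a pyridine ring, attached through the ring carbon opposite the nitrogen. The double bond between C6 and C2 is drawn with O7 and C8 cis to each other. The molecule is neutral, and no atom in it carries a formal charge.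

At silicon, the O5-Si1 bond forms and the O7-Si1 bond breaks, while the two methyl groups and the hydrogen stay on Si1. Along the chain, C8-C2 rises to a double bond, C2-C6 drops to a single bond, C6-O7 rises to a double bond and O5-C8 drops to a single bond. The pyridine ring stays on C8.

New in the product is an aldehyde at C6, which now holds O7 by a double bond and keeps its hydrogen, and an enol ether oxygen, O5, which now links C8 to Si1. The new carbon-carbon double bond is drawn with O5 and C6 cis to each other.

On geometries from B3LYP-D3(BJ)/def2-SVP throughout: electronic energies in the gas phase, with barriers from the reactant at its lowest located minimum. The barrier of this step: 8.6 kcal/mol at B3LYP/def2-SVP; 7.8 kcal/mol at B3LYP-D3(BJ)/def2-SVP; the move, -0.8 kcal/mol. Its class, 96 steps computed alike, has a median of -0.3 kcal/mol for that change, with eight of ten from -0.8 kcal/mol to +0.4 kcal/mol: this step lies at the lower edge of that span. A small median move, -0.3 kcal/mol: what counts on a next step of this class computed alike is the allowance, 0.7 kcal/mol around the barrier at B3LYP/def2-SVP with the median added: it held in eight of ten or more of these steps. For this step too the sum came within the allowance: 8.3 kcal/mol, 0.5 kcal/mol from its barrier at B3LYP-D3(BJ)/def2-SVP; with nothing added the two barriers lie 0.8 kcal/mol apart; this step is itself among the 96 steps counted.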